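`C/[C:3](C1OCCO1)=[S+:5]\[O-:2].C[C:4]#[C:6]Br`

Let us start with the bonds. C3-C6 and O2-C4 are the two we have to make, and here is the step as drawn: `C/[C:3](C1OCCO1)=[S+:5]\[O-:2].C[C:4]#[C:6]Br>>C[C@:3]1(C2OCCO2)[S:5][O:2][C:4](C)=[C:6]1Br`. C3-S5 drops to a single bond and C6-C4 drops to a double bond. C3 carries a methyl group and the ring with two oxygens, S5 holds the formal positive charge and O2 the formal negative one. On the alkyne, C4 bears a methyl group and C6 the bromine. Once C3 is joined to C6 and O2 to C4, a ring of five atoms is closed, with S5 and O2 as neighbours in it, and the formal charges are gone.

The step drawn here, read from left to right, is a 1,3-dipolar cycloaddition of a sulfine (a thiocarbonyl oxide) to an alkyne.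

What do we write on the board as the barrier of this step? How high is the saddle point, and does its height stay put from one kind of energy to the next? Which way does each change of kind move it?

We need a convention: unless something else is named, an energy here is an electronic energy at ωB97M-V/def2-TZVP on geometries from B3LYP-D3(BJ)/def2-SVP in the gas phase, and a barrier is counted from the separated molecules. Starting from the bare electronic energy, the calculation has a barrier in electronic energy above the separated molecules at ωB97M-V/def2-TZVP//B3LYP-D3(BJ)/def2-SVP in the gas phase that comes to 23.1 kcal/mol. What does the zero-point energy do to that line? With it we have a barrier in electronic energy with zero-point energy above the separated molecules at ωB97M-V/def2-TZVP//B3LYP-D3(BJ)/def2-SVP in the gas phase that comes to 24.1 kcal/mol.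

The enthalpy of activation is the heat content of the saddle point minus that of the separated molecules at the same temperature. On the board this becomes a barrier in enthalpy above the separated molecules at ωB97M-V/def2-TZVP//B3LYP-D3(BJ)/def2-SVP in the gas phase that comes to 23.6 kcal/mol. Going from electronic energy to enthalpy at B3LYP-D3(BJ)/def2-SVP in the gas phase moves the barrier, counted from the separated molecules, by 0.4 kcal/mol, which counts as about the same.

And free energy, taken with harmonic vibrations? Our next line is a barrier in free energy (harmonic, 1 atm) above the separated molecules at ωB97M-V/def2-TZVP//B3LYP-D3(BJ)/def2-SVP in the gas phase that comes to 36.5 kcal/mol. Going from electronic energy to free energy (harmonic, 1 atm) at B3LYP-D3(BJ)/def2-SVP in the gas phase raises the barrier, counted from the separated molecules, by 13.4 kcal/mol.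

How much hangs on the treatment of the low modes? Replacing the harmonic one with the treatment after Grimme, we write a barrier in free energy (low modes after Grimme, 1 atm) above the separated molecules at ωB97M-V/def2-TZVP//B3LYP-D3(BJ)/def2-SVP in the gas phase that comes to 37.2 kcal/mol.

The last thing on our list is the standard state. Moving to the molar standard state, the harmonic treatment brings a barrier in free energy (harmonic, 1 M) above the separated molecules at ωB97M-V/def2-TZVP//B3LYP-D3(BJ)/def2-SVP in the gas phase that comes to 34.6 kcal/mol. With the low modes after Grimme, the series closes on a barrier in free energy (low modes after Grimme, 1 M) above the separated molecules at ωB97M-V/def2-TZVP//B3LYP-D3(BJ)/def2-SVP in the gas phase that comes to 35.3 kcal/mol.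

Where does the step lead? The path ends with a reaction energy of -52.7 kcal/mol in electronic energy between the minima at the two ends of the path at ωB97M-V/def2-TZVP//B3LYP-D3(BJ)/def2-SVP in the gas phase. The same path also shows a reaction energy of -60.1 kcal/mol in electronic energy between the minima at the two ends of the path at B3LYP-D3(BJ)/def2-SVP in the gas phase.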